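Which bonds have to change in `CNC(=O)[CH2:6][CH2:2][S@@:5](C)=[O:9]>>CNC(=O)[CH:6]=[CH2:2].C[S:5][OH:9]`, and what barrier does a calculation give for that step?

H6-O9 has to form, H6-C6 and C2-S5 have to break, and C6-C2 rises to a double bond. As drawn, from left to right, this step is a sulfoxide syn elimination.

Start with the reactant, `CNC(=O)[CH2:6][CH2:2][S@@:5](C)=[O:9]`. It is an open chain with no ring anywhere. At one end stands a secondary amide, whose nitrogen carries a methyl group and one hydrogen. The carbonyl carbon of that amide is joined to C6, C6 is joined to C2, and C2 is joined to S5. C6 and C2 are both methylene carbons, each bearing two hydrogens as drawn, and H6 is one of the two on C6. S5 carries three groups: C2, a methyl group and O9, which is drawn doubly bonded to sulfur. S5 is also drawn with a defined configuration, as a stereocentre. O9 bears no hydrogen in the reactant. H6 and O9 belong to the same molecule, so the step needs no second reactant, and one molecule gives two.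

One of the two products is an acrylamide, `[CH2:2]=[CH:6]C(=O)NC`. In it C6 now bears one hydrogen and the amide carbonyl, C2 is a terminal methylene, and the new double bond joins them. The other product is methanesulfenic acid, `C[S:5][OH:9]`. In it S5 now bears its methyl group and O9, drawn with a single bond, and O9 now bears the former H6. The stereocentre drawn at S5 is gone.

Both barriers are electronic energies in the gas phase, counted from the reactant at its lowest located minimum, on geometries from B3LYP-D3(BJ)/def2-SVP. At B3LYP/def2-SVP this step's barrier is 24.9 kcal/mol, at B3LYP-D3(BJ)/def2-SVP 26.7 kcal/mol: a move by +1.8 kcal/mol. Of its class 60 steps are computed alike: for them that move has a median of +0.7 kcal/mol, and eight of ten lie between -0.4 kcal/mol and +1.4 kcal/mol: this step lies over the upper end of that span. For a next step of this class computed alike: add the class's median to the barrier at B3LYP/def2-SVP and allow for 1.1 kcal/mol: in eight of ten or more of these steps the sum lay that near the barrier at B3LYP-D3(BJ)/def2-SVP. On this step itself 24.9 kcal/mol with the median added gives 25.6 kcal/mol, 1.1 kcal/mol from the 26.7 kcal/mol at B3LYP-D3(BJ)/def2-SVP: within that allowance; that allowance is the span's longer side: a step can lie beyond the nearer end of the span and within the allowance; without the median added the miss is 1.8 kcal/mol; this step is itself among the 60 steps counted. On the same geometries the more reliable ωB97M-V/def2-TZVP gives this step a barrier of 36.9 kcal/mol.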